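`CC[N+:1](=[CH2:6])[O-:8].CC(=O)[N:7]=[C:9]=S`

Note to self, on what "the barrier" means for one saddle point. N1 carries an ethyl group and a formal positive charge; it is double-bonded to the methylene carbon C6 and single-bonded to the negatively charged O8. In the other molecule, N7 carries an acetyl group and is double-bonded to C9, and C9 has a second double bond, to sulfur. The step as drawn: `CC[N+:1](=[CH2:6])[O-:8].CC(=O)[N:7]=[C:9]=S>>CC[N:1]1[CH2:6][C:9](=S)[N:7](C(C)=O)[O:8]1`.

As drawn, from left to right, this step is a 1,3-dipolar cycloaddition of a nitrone to an isothiocyanate. This way round at the carbon-nitrogen double bond is one of several ways in which these two partners could add: at either double bond of the isothiocyanate group, and either way round at each; calculation alone does not settle which way such partners take in an experiment.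

Reading the drawing: C6-C9 forms and O8-N7 forms, and these two new bonds close a five-membered ring of N1, C6, C9, N7 and O8. C9-N7 drops to a single bond, and C6-N1 drops to a single bond. The formal charges on N1 and O8 are gone in the drawn product. C9 keeps its double bond to sulfur, and the acetyl group stays on N7. The saddle point between the two ends is the exo one, with the reacting atoms in a ring of five atoms.

What is open: how high is that saddle point above the two separated molecules? How far does that number move when the same geometries go to other levels? And where does the step end?

Convention for these notes: energies are given in electronic energy at ωB97M-V/def2-TZVP//B3LYP-D3(BJ)/def2-SVP in the gas phase and a barrier is counted from the separated molecules, unless something else is named. The saddle point carries a barrier of 25.0 kcal/mol at ωB97M-V/def2-TZVP//B3LYP-D3(BJ)/def2-SVP in the gas phase, in electronic energy, above the separated molecules.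

Now the same geometries at the other levels. With the saddle point and the minima on both sides kept as optimised at B3LYP-D3(BJ)/def2-SVP, the barrier in electronic energy above the separated molecules in the gas phase comes to 18.5 kcal/mol at B3LYP-D3(BJ)/def2-SVP, 25.2 kcal/mol at B3LYP-D3(BJ)/def2-TZVP, 19.8 kcal/mol at M06-2X/6-31G(d) and 25.0 kcal/mol at ωB97M-V/def2-TZVP.

Next the shifts, each taken against the level that made the geometries. From B3LYP-D3(BJ)/def2-SVP to B3LYP-D3(BJ)/def2-TZVP//B3LYP-D3(BJ)/def2-SVP the barrier, counted from the separated molecules, rises by 6.7 kcal/mol; both barriers are in electronic energy in the gas phase. Beside that, from B3LYP-D3(BJ)/def2-SVP to M06-2X/6-31G(d)//B3LYP-D3(BJ)/def2-SVP the barrier, counted from the separated molecules, rises by 1.3 kcal/mol; both barriers are in electronic energy in the gas phase.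

That leaves the end of the path, the closed ring. The step has a 21.9 kcal/mol reaction energy at B3LYP-D3(BJ)/def2-SVP in the gas phase, in electronic energy, between the minima at the two ends of the path. It also has a 15.8 kcal/mol reaction energy at ωB97M-V/def2-TZVP//B3LYP-D3(BJ)/def2-SVP in the gas phase, in electronic energy, between the minima at the two ends of the path.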